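The forecaster thought of the ring before anything else on seeing the structures. The step as drawn is `C(O)(=O)/C(C)=C/C[C@]1(c2[c:2](N(C)C)[cH:4][cH:8]cc2)C(=O)N(C)CC1.[CH3:3]>>O=C(/C(=C/C[C@]1(C2C=C[CH:8][C@H:4]([CH3:3])[C:2]=2N(C)C)C(N(C)CC1)=O)C)O`. The step is an attack of a small carbon radical on a carbon of a six-membered aromatic ring. The forecaster reasoned that the ring should give up part of its aromatic stabilisation at the transition state, and that a real barrier should remain for that reason. The methyl radical was thought to be nearly neutral in polarity, so substituent effects on the rate should be modest. The forecaster assumed that the dimethylamino group beside C4 would be twisted out of the ring plane and would donate only weakly. The forecaster judged that this group should cost C4 only a slight penalty, since it pictured a small radical approaching a carbon with only hydrogen on it. Attraction by dispersion from the large molecule should offset that penalty, and the forecaster expected some extra radical stabilisation from the substituted ring. The forecaster reasoned from methyl addition to a plain benzene ring, and it concluded that this barrier should sit close to that reference. For the forming bond the forecaster expected an early transition state, since it reasoned that the step should release energy. The forecaster inferred that C4-C3 should stand clearly beyond a normal single bond there.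

The energies come next. Throughout, numbers mean gas-phase electronic energy, measured from the isolated molecules. The energies and coordinates were computed with a neural network potential named OrbMol v2. The calculation assigns this step a 13.1 kcal/mol barrier. The blind forecast of 7.5 kcal/mol for the barrier turned out 5.6 kcal/mol too low. For the whole step the computed balance is a reaction energy of -11.7 kcal/mol between the separate, relaxed molecules of both sides. The path started from a single initial conformer.

The bonds at C4 remain to be read. C4-C3 forms in this step, and C8-C4 and C4-C2 each drop to a single bond in the drawn product. The substrate shows C8-C4 measuring 1.38 Å at the path's reactant end and a C4-C2 distance of 1.39 Å at the path's reactant end. The transition state has C8-C4 measuring 1.41 Å at the saddle and a C4-C2 distance of 1.43 Å in the transition structure. The product has C8-C4 of length 1.49 Å at the path's end and a C4-C2 distance of 1.51 Å at the product end. Its new bond has C4-C3 of length 1.55 Å at the path's product end. The saddle point itself has C4-C3 at 2.17 Å in the transition structure. The forecast of 2.30 Å for C4-C3 turned out 0.13 Å too long. The potential aims to copy ωB97M-V with def2-TZVPD. To match DFT on steps of this kind, the energy of the separated reactants was raised by four tenths of a kcal/mol.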